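`Brc1ccc([S@:4]([S:2][CH3:5])=[O:3])cc1>>[CH2:5]=[S:2].Brc1ccc([S:4][OH:3])cc1`

`C[S@@:4]([S:2][CH3:5])=[O:3]>>[CH2:5]=[S:2].C[S:4][OH:3]`

Each of the two reactions drawn here, read from left to right, is a syn elimination of a thiosulfinate over five centres, giving a thiocarbonyl compound and a sulfenic acid.

The two structures differ at one position: the 4-bromophenyl member carries a 4-bromophenyl ring on S4, and the methyl member carries a methyl group there. The rest of the reactant is common to both. Each reactant is a thiosulfinate, with two sulfur atoms joined to each other. S4 bears the oxygen O3, the varied group and S2. S2 bears the carbon C5, which carries three hydrogens, H5 among them. In each member one bond forms, H5-O3, and two break, H5-C5 and S2-S4, while C5-S2 rises to a double bond and S4-O3 drops to a single bond. The reacting atoms are thus O3, S4, S2, C5 and H5. The varied group is attached directly to S4, an atom at one end of a breaking bond, and its own bond to S4 is drawn unchanged on both sides of the reaction. One product is thioformaldehyde, the same molecule from both members. The other is a sulfenic acid, in which S4 keeps the varied group and stays bonded to O3, which now carries the former H5.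

The numbers compared are electronic energies at B3LYP-D3(BJ)/def2-SVP; a gap is called only where it is larger than 1.0 kcal/mol; both media use one set of geometries, optimised in the gas phase; the two barriers have the same kind of zero: the reactant at its lowest located minimum. The barriers in the gas phase are 18.3 kcal/mol for the 4-bromophenyl member and 17.1 kcal/mol for the methyl member; the methyl member's is the lower by 1.2 kcal/mol. The 4-bromophenyl member comes to a barrier of 18.7 kcal/mol in a conductor-like polarizable continuum model of toluene, the methyl member to one of 17.9 kcal/mol: the two lie 0.8 kcal/mol apart, too close to call. Going from the gas phase to the conductor-like model of toluene, the barrier of the 4-bromophenyl member moves by +0.4 kcal/mol, that of the methyl member by +0.8 kcal/mol: the gap (the methyl member's barrier less the 4-bromophenyl member's) goes from -1.2 kcal/mol to -0.8 kcal/mol and so moves by 0.4 kcal/mol. For the 79 pairs counted in this class, which 61 reactions make up, a single barrier moves by a median of 0.5 kcal/mol, the gap of a pair by a median of 0.2 kcal/mol, signs left aside; eight of ten gaps stay within 0.4 kcal/mol; counted over the 40 pairs whose gap is called in the gas phase: the same order in the conductor-like model of toluene in 36, the other order in none, too close to call in 4; the count takes in this pair too. For a further pair of this class, take the gap in the gas phase as the estimate of the gap in the conductor-like model of toluene, usually to within 0.4 kcal/mol; the barriers themselves move at least twice as far: 0.5 kcal/mol in the median against 0.2 kcal/mol; none of these numbers says how accurate the continuum model is. With 0.4 kcal/mol, the move of this pair's gap lies within the allowance of 0.4 kcal/mol; the pair's order, called in the gas phase, comes too close to call in the conductor-like model of toluene.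

How often such an estimate holds was counted on some computed cases of the class; for further cases it may hold less often.

Oxidised sulfur needs a larger basis than def2-SVP. B3LYP-D3(BJ)/def2-SVP puts the gas-phase barriers too low: on the same geometries ωB97M-V/def2-TZVP gives 29.9 kcal/mol for the 4-bromophenyl member and 28.3 kcal/mol for the methyl member.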